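Question: in the step `O=[C:9]1[CH2:5][C:7](c2cc(F)cc(F)c2)=[CH:2][CH2:8][O:1]1>>O=[C:9]=[O:1].Fc1cc(F)cc([C:7](=[CH2:5])[CH:2]=[CH2:8])c1`, which groups stand at the reacting atoms, and which bonds are gone or new between the two sides?

The reactant `O=[C:9]1[CH2:5][C:7](c2cc(F)cc(F)c2)=[CH:2][CH2:8][O:1]1` is a six-membered ring of five carbons and one oxygen, and its ester group spans the ring atoms C9 and O1: C9 is the carbonyl carbon and O1 the ring oxygen of that ester. C7 carries a phenyl ring with two fluorines, both meta to the ring carbon bonded to C7. C5 is a methylene carbon lying between C9 and C7, C8 is a methylene carbon bonded to O1, and C2 carries one hydrogen.

The step drawn here, read from left to right, is a retro-hetero-Diels-Alder loss of carbon dioxide from a 3,6-dihydro-2-pyranone to a diene.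

The product side holds two molecules. One is `O=[C:9]=[O:1]`, carbon dioxide, which contains C9, O1 and the carbonyl oxygen of the ester. The other is `[CH2:8]=[CH:2][C:7](=[CH2:5])c1cc(F)cc(F)c1`, an open-chain diene with C5 and C8 as its two methylene ends and C7 and C2 as its two inner carbons.

C5-C9 breaks. C8-O1 breaks. These two cuts open the ring and separate the carbon dioxide unit from the four-carbon chain. No pair of atoms that is unbonded in the reactant is bonded on the product side; what is new lies in the bonds that remain. C5-C7 rises to a double bond. C2-C8 rises to a double bond. O1-C9 rises to a double bond. C7-C2, the one double bond of the ring, drops to a single bond.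

The two reaction energies told here are taken between the separate, relaxed molecules of the two sides, as the product side's energy less the reactant side's; in this class one molecule becomes two; the geometries, the harmonic frequencies and the energies all come from one level, B3LYP-D3(BJ)/def2-SVP in the gas phase; 298.15 K, every species an ideal gas at 1 atm. For this step the calculation gives a reaction energy of 3.9 kcal/mol in electronic energy and of -10.5 kcal/mol in free energy: its correction is -14.4 kcal/mol. -11.8 kcal/mol is the entropy term by itself: splitting one molecule into two trades vibration for translation and rotation; zero-point energy and thermal enthalpy make up the other -2.6 kcal/mol of the correction. Across all classes, over 8,144 computed steps in which one molecule becomes two (none larger than 24 non-hydrogen atoms), the corrections centre on a median of -15.1 kcal/mol, with four in five between -17.1 kcal/mol and -13.3 kcal/mol; without a class to go by, the estimate is the electronic reaction energy less 15.1 kcal/mol, give or take 2.0 kcal/mol. The margin is too narrow for some kinds of splitting, though, which take off about 18 kcal/mol. Within the class, over 492 counted steps, the correction has its median at -14.5 kcal/mol; -15.2 kcal/mol to -13.7 kcal/mol holds four of five; this step's own correction lies inside that range. Knowing the class sharpens the estimate: take 14.5 kcal/mol off the electronic reaction energy of a further step to reach the one in free energy, margin 0.8 kcal/mol, that range's farthest reach from its median; what the margin covers is the correction's spread, not the error of a reaction energy. Here the rule by the count of molecules yields -11.2 kcal/mol and the calculation -10.5 kcal/mol: a gap of 0.7 kcal/mol, inside that rule's margin of 2.0 kcal/mol. With the class known, 3.9 kcal/mol less 14.5 kcal/mol comes to -10.6 kcal/mol, which leaves 0.1 kcal/mol to the computed -10.5 kcal/mol, inside the class's margin of 0.8 kcal/mol; here the class's rule comes nearer.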